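What the forecaster could see was the drawn reaction, the list of bonds that change, the level and the medium; what it could not see was any energy, length or charge from the calculation. The reaction as drawn is `[CH2:5]=[CH2:3].CN(C)/[C:6](=[N:7]/[H])[C:9](=O)O>>CN(C)[C:6]#[N:7].O=[C:9](O)[CH2:3][CH3:5]`. Partner A is `[H]/[N:7]=[C:6](\[C:9](=O)O)N(C)C`, which bears H7, C6, N7 and C9, and partner B is `[CH2:5]=[CH2:3]`, which bears C3 and C5.

Anyone who makes molecules reads the drawing like this. C6 is bonded to a dimethylamino group, to the nitrogen N7 that carries H7, and to the carboxyl carbon C9. Two bonds form, C5-H7 and C3-C9, and two break, H7-N7 and C9-C6. C6-N7 rises to a triple bond and C3-C5 drops to a single bond. H7 moves from N7 to C5, the carboxyl group moves from C6 to C3, and the reacting atoms form a ring of six atoms at the transition state. One product carries the cyano group along with the dimethylamino group, and the other is propionic acid.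

The forecaster pictured a group transfer of the ene type, all in one motion. The forecaster thought that the dimethylamino group on C6 would help push C9 out. It reasoned that the acid group would make C9 electrophilic enough to accept C3. The forecaster argued that breaking an unactivated carbon-carbon single bond with an unactivated alkene would still be costly. It assumed that ethylene would bring no polarization to ease the climb. The forecaster concluded that the barrier should lie in the range of thermal group transfers that cleave a carbon-carbon sigma bond. The forecaster reasoned that a step with appreciable energy release and substantial reorganization of bonds should have a roughly balanced transition state. It expected the new C3-C9 bond to be still long at that point. It expected the breaking C9-C6 bond to be clearly stretched. The forecaster concluded that the transition state should be central.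

Now the calculation, and the energies have to be pinned down: the level is ωB97M-V/def2-TZVP//B3LYP-D3(BJ)/def2-SVP in the gas phase and the energies are given in electronic energy, unless something else is named; a barrier is counted from the separated molecules. For the step as a whole it gives a -15.8 kcal/mol reaction energy in electronic energy between the separate, relaxed molecules of the two sides at ωB97M-V/def2-TZVP//B3LYP-D3(BJ)/def2-SVP in the gas phase. On the frontier orbitals, the gap from the HOMO of partner B to the LUMO of partner A at B3LYP-D3(BJ)/def2-SVP, 6.3 eV, is smaller than the gap from the HOMO of partner A to the LUMO of partner B at B3LYP-D3(BJ)/def2-SVP, 6.7 eV. The climb can be split into what it costs to bend each partner and what the bent partners give back. The electronic distortion energy of partner A at B3LYP-D3(BJ)/def2-SVP in the gas phase, 61.7 kcal/mol, is larger than that of partner B, 26.8 kcal/mol. The bent partners then meet with an electronic interaction energy of -33.0 kcal/mol between the two distorted partners at the transition state at B3LYP-D3(BJ)/def2-SVP in the gas phase. The 61.7 kcal/mol of electronic energy to distort partner A, the 26.8 kcal/mol of electronic energy to distort partner B and the electronic interaction energy of -33.0 kcal/mol between them add up to the barrier of 55.5 kcal/mol in electronic energy above the separated molecules at B3LYP-D3(BJ)/def2-SVP in the gas phase. For the last word on the climb, the calculation arrives at a barrier of 66.9 kcal/mol in electronic energy above the separated molecules at ωB97M-V/def2-TZVP//B3LYP-D3(BJ)/def2-SVP in the gas phase. The blind forecast of 42.0 kcal/mol for the barrier in electronic energy above the separated molecules at ωB97M-V/def2-TZVP//B3LYP-D3(BJ)/def2-SVP in the gas phase lies 24.9 kcal/mol under the calculated value.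

Next comes the transition state itself. The saddle point carries a single imaginary frequency of 899i cm-1. In that motion, C5-H7 makes up 56% of the stretching of the four forming and breaking bonds in the imaginary mode, and H7-N7 makes up 32% of the stretching of the four forming and breaking bonds in the imaginary mode. The new carbon-carbon bond ends as C3-C9 at 1.52 Å at the product end of the path. The optimised structure of the saddle point shows C3-C9 at 1.69 Å at the transition state. The forecast of 2.15 Å for C3-C9 is 0.46 Å longer than the calculated value. The bond being given up starts as C9-C6 at 1.53 Å at the reactant end of the path. At the saddle point the calculation has C9-C6 at 1.87 Å at the transition state. The forecast of 1.95 Å for C9-C6 is 0.08 Å longer than the calculated value and counts as a hit. For the moving hydrogen, the two contacts are H7-N7 at 1.16 Å and C5-H7 at 1.43 Å.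

How far each bond has come needs a yardstick: bond orders are Wiberg bond orders in the IAO basis and charges are IAO charges, at B3LYP-D3(BJ)/def2-SVP. The carbon skeleton shows C3-C9 with a bond order of 0.73 at the transition state and C9-C6 with a bond order of 0.52. The hydrogen's two bonds stand as H7-N7 with a bond order of 0.60 and C5-H7 with a bond order of 0.31. The other two changing bonds show C6-N7 with a bond order of 1.92 and C3-C5 with a bond order of 1.23. Put as progress, C3-C9 has covered 75% of the way to its product bond order. C9-C6 has covered 44% of the way to its product bond order. For the hydrogen, H7-N7 has covered 33% of the way to its product bond order, and C5-H7 has covered 32% of the way to its product bond order. Along the path the bonds change in one stage, and along the path C3-C9 changes before C9-C6. The four forming and breaking bonds have made 46% of their change in bond order on average at the transition state. That leaves the overall look of the saddle point: the blind forecast that the transition state would be central holds: the transition state is central.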